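Start with what sits around the reacting atoms: `C[N+:5](C)([CH2:2][C:8](C1CC1)=[CH2:4])[O-:9]>>C[N:5](C)[O:9][CH2:4][C:8](C1CC1)=[CH2:2]`. N5 bears two methyl groups and O9, with a formal positive charge on the nitrogen and a formal negative charge on the oxygen. C2 is a methylene joined to N5 and to C8, and C8 carries the cyclopropyl group and a double bond to the methylene end C4.

The step drawn here, read from left to right, is a [2,3]-Meisenheimer rearrangement of an allylic amine oxide.

Across the arrow, C4-O9 forms and C2-N5 breaks, while C8-C2 rises to a double bond and C4-C8 drops to a single bond. The forecaster reasoned that separated charges should make the reactant high in energy. It expected the swap of a carbon-nitrogen bond for a strong carbon-oxygen bond and the relief of charge to release energy. The forecaster reasoned that a pre-organised geometry would keep the barrier down, and it thought that a reactant already high in energy would lower the barrier further.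

Now for the climb. Unless something else is named, an energy here is an electronic energy at ωB97M-V/def2-TZVP on geometries from B3LYP-D3(BJ)/def2-SVP in the gas phase and a barrier is counted from the reactant at its lowest located minimum. On that footing the calculation gives a barrier of 23.7 kcal/mol above the reactant at its lowest located minimum, in electronic energy at ωB97M-V/def2-TZVP//B3LYP-D3(BJ)/def2-SVP in the gas phase. The blind forecast of 15.0 kcal/mol for the barrier in electronic energy above the reactant at its lowest located minimum at ωB97M-V/def2-TZVP//B3LYP-D3(BJ)/def2-SVP in the gas phase was 8.7 kcal/mol too low.

Zero-point energy is the vibrational energy a molecule keeps even at absolute zero. With that term included, the saddle point stands at a barrier of 22.1 kcal/mol above the reactant at its lowest located minimum, in electronic energy with zero-point energy at ωB97M-V/def2-TZVP//B3LYP-D3(BJ)/def2-SVP in the gas phase. Enthalpy brings a barrier of 21.9 kcal/mol above the reactant at its lowest located minimum, in enthalpy at ωB97M-V/def2-TZVP//B3LYP-D3(BJ)/def2-SVP in the gas phase. Free energy brings a barrier of 22.8 kcal/mol above the reactant at its lowest located minimum, in free energy (harmonic, 1 atm) at ωB97M-V/def2-TZVP//B3LYP-D3(BJ)/def2-SVP in the gas phase. Treating the low modes after Grimme yields a barrier of 22.3 kcal/mol above the reactant at its lowest located minimum, in free energy (low modes after Grimme, 1 atm) at ωB97M-V/def2-TZVP//B3LYP-D3(BJ)/def2-SVP in the gas phase. The other standard state yields a barrier of 22.8 kcal/mol above the reactant at its lowest located minimum, in free energy (harmonic, 1 M) at ωB97M-V/def2-TZVP//B3LYP-D3(BJ)/def2-SVP in the gas phase. With the low modes treated the same way, that standard state brings a barrier of 22.3 kcal/mol above the reactant at its lowest located minimum, in free energy (low modes after Grimme, 1 M) at ωB97M-V/def2-TZVP//B3LYP-D3(BJ)/def2-SVP in the gas phase.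

Next, keep the structures and change the method. On the geometries optimised at B3LYP-D3(BJ)/def2-SVP, the saddle point's and those of the minima on both sides, the barrier in electronic energy above the reactant at its lowest located minimum in the gas phase comes to 13.1 kcal/mol at B3LYP-D3(BJ)/def2-SVP, 15.9 kcal/mol at B3LYP-D3(BJ)/def2-TZVP, 22.4 kcal/mol at ωB97X-D/6-311+G(d,p), 22.2 kcal/mol at ωB97X-D/def2-TZVP and 23.7 kcal/mol at ωB97M-V/def2-TZVP. Set against the geometry's own method, going from B3LYP-D3(BJ)/def2-SVP to B3LYP-D3(BJ)/def2-TZVP//B3LYP-D3(BJ)/def2-SVP, in electronic energy in the gas phase, raises the barrier, counted from the reactant at its lowest located minimum, by 2.8 kcal/mol. Likewise, going from B3LYP-D3(BJ)/def2-SVP to ωB97X-D/def2-TZVP//B3LYP-D3(BJ)/def2-SVP, in electronic energy in the gas phase, raises the barrier, counted from the reactant at its lowest located minimum, by 9.1 kcal/mol. In the same way, going from B3LYP-D3(BJ)/def2-SVP to ωB97X-D/6-311+G(d,p)//B3LYP-D3(BJ)/def2-SVP, in electronic energy in the gas phase, raises the barrier, counted from the reactant at its lowest located minimum, by 9.3 kcal/mol.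

Solvent comes last. Going from the gas phase to a conductor-like polarizable continuum model of toluene at B3LYP-D3(BJ)/def2-SVP, in electronic energy, raises the barrier, counted from the reactant at its lowest located minimum, by 2.7 kcal/mol. With a second model of that solvent, going from the gas phase to the SMD (solvation model based on density) continuum model of toluene at B3LYP-D3(BJ)/def2-SVP, in electronic energy, raises the barrier, counted from the reactant at its lowest located minimum, by 1.6 kcal/mol. Turning to the other solvent, going from the gas phase to a conductor-like polarizable continuum model of acetonitrile at B3LYP-D3(BJ)/def2-SVP, in electronic energy, raises the barrier, counted from the reactant at its lowest located minimum, by 5.0 kcal/mol. With its second model, going from the gas phase to the SMD (solvation model based on density) continuum model of acetonitrile at B3LYP-D3(BJ)/def2-SVP, in electronic energy, raises the barrier, counted from the reactant at its lowest located minimum, by 3.8 kcal/mol.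

Now to where the step leads. The path ends at a reaction energy of -15.6 kcal/mol between the minima at the two ends of the path, in electronic energy at ωB97M-V/def2-TZVP//B3LYP-D3(BJ)/def2-SVP in the gas phase. The geometry's own method gives a reaction energy of -19.8 kcal/mol between the minima at the two ends of the path, in electronic energy at B3LYP-D3(BJ)/def2-SVP in the gas phase. Another count gives a reaction energy of -12.2 kcal/mol between the reactant and the product, each at its lowest located minimum, in electronic energy at ωB97M-V/def2-TZVP//B3LYP-D3(BJ)/def2-SVP in the gas phase. The blind forecast of -28.0 kcal/mol for the reaction energy in electronic energy between the reactant and the product, each at its lowest located minimum at ωB97M-V/def2-TZVP//B3LYP-D3(BJ)/def2-SVP in the gas phase was 15.8 kcal/mol too low.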